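`O=c1o[cH:2][cH:9][cH:7][cH:5]1.C1CC1[CH:1]=[CH2:3]>>O=C1O[C@@H:2]2[CH:9]=[CH:7][C@H:5]1[C@@H:1](C1CC1)[CH2:3]2`

`O=c1o[cH:2][cH:9][cH:7][cH:5]1.CCC[CH:1]=[CH2:3]>>CCC[C@H:1]1[C@@H:5]2C(=O)O[C@@H:2]([CH:9]=[CH:7]2)[CH2:3]1`

Taken from left to right as drawn, each of the two reactions is a Diels-Alder reaction of a 2-pyrone with an alkene.

The cyclopropyl member and the propyl member differ in one group on C1: a cyclopropyl group in the cyclopropyl member, an open-chain propyl group in the propyl member. On the left-hand side of each reaction stand two molecules. One is the pyrone, with the ring carbons C2, C9, C7 and C5 in sequence between the ring oxygen and the carbonyl carbon. The other is an alkene whose double bond joins C1 to the methylene end C3. On the right-hand side stands one bicyclic molecule, in which two bridgehead carbons are linked by three bridges of two atoms each. C5 and C2 are the bridgeheads; C1 and C3 make up one bridge, C7 and C9 a second, and the carbonyl carbon and the ring oxygen the third. Two bonds form, C5-C1 and C2-C3. C1-C3, C5-C7 and C9-C2 each drop to a single bond. C7-C9 rises to a double bond. The changed group stands on C1 on both sides, directly on an atom whose bonds change; on the right-hand side that atom is bonded to the bridgehead C5 and to C3.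

A reaction energy is, for both members, the difference between the separate, relaxed molecules of the two sides, left-hand side subtracted from right-hand side; only the medium changes; the reaction energies stay electronic and at B3LYP-D3(BJ)/def2-SVP; a difference of 1.0 kcal/mol or less is too close to call; above that, the lower reaction energy is the more negative or less positive one; the four numbers rest on the structures optimised in the gas phase. Taken in the gas phase, the reaction energy is -25.6 kcal/mol in the cyclopropyl member's case and -26.5 kcal/mol in the propyl member's: a difference of 0.9 kcal/mol, too close to call. In a conductor-like polarizable continuum model of acetonitrile the reaction energy of the cyclopropyl member is -24.7 kcal/mol and that of the propyl member -26.0 kcal/mol; the difference comes to 1.3 kcal/mol, and the lower value belongs to the propyl member. The propyl member's reaction energy less the cyclopropyl member's equals the energy of an exchange on paper, in which the propyl member's reaction runs forwards and the cyclopropyl member's backwards. Putting the conductor-like model of acetonitrile in place of the gas phase shifts the cyclopropyl member's reaction energy by +0.9 kcal/mol and the propyl member's by +0.5 kcal/mol; with its sign, the difference is -0.9 kcal/mol before and -1.3 kcal/mol after the change, 0.4 kcal/mol apart. For this class the count runs over 178 pairs, which draw on 125 reactions: one reaction energy shifts by 1.0 kcal/mol and a pair's difference by 0.4 kcal/mol (median sizes); in eight pairs out of ten the difference changes by 0.8 kcal/mol at most; 124 pairs can be ranked in the gas phase, and in the conductor-like model of acetonitrile the ranking is unchanged in 115, reversed in none and lost, as too close, in 9; this pair is one of the pairs counted for the class. If a further pair from the class is to be judged, the difference in the gas phase is kept as the estimate in the conductor-like model of acetonitrile, with 0.8 kcal/mol either way covering eight cases out of ten; of the 124 ranked pairs the ranking survives in 115; single reaction energies are shifted at least twice as much, 1.0 kcal/mol against 0.4 kcal/mol in the median; whether the continuum model is right in itself, these counts do not say. This pair: a change of 0.4 kcal/mol in the difference, within the 0.8 kcal/mol that covers eight pairs in ten; the call is too close in the gas phase; in the conductor-like model of acetonitrile the lower reaction energy belongs to the propyl member.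

How often such an estimate holds was counted on some computed cases of the class; for further cases it may hold less often.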